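`C[Si](C)(C)[C-:3]([CH:6]=[CH2:1])[N+:4](C)=[CH2:8]>>C[Si](C)(C)[C:3]1=[CH:6][CH2:1][CH2:8][N:4]1C`

`COC(OC)[C-:3]([CH:6]=[CH2:1])[N+:4](C)=[CH2:8]>>COC(OC)[C:3]1=[CH:6][CH2:1][CH2:8][N:4]1C`

Each of the two reactions drawn here, read from left to right, is a 1,5-electrocyclisation of a C-vinyl azomethine ylide.

The reacting skeleton is common to both reactions. In each reactant, C3 carries the formal negative charge and is bonded to N4 and to the vinyl carbon C6, whose terminal methylene carbon is C1. N4 carries the formal positive charge, a methyl group and a double bond to the methylene carbon C8. The five atoms C1, C6, C3, N4 and C8 make up an open chain, and C8-C1 forms between its two ends. This is the one new bond of each reaction, and no bond breaks as drawn. N4-C8 drops to a single bond, C6-C1 drops to a single bond, and C3-C6 rises to a double bond. The one group that is changed stands on C3: the trimethylsilyl member has a trimethylsilyl group there, attached through silicon, and the dimethoxymethyl member has a dimethoxymethyl group, attached through a carbon that bears two methoxy groups. C3 is neither end of the new bond; its neighbours C6 and N4 are each bonded to one end. Each product is a neutral five-membered ring of N4, C3, C6, C1 and C8, with the methyl group on N4 and the varied group on C3 of the ring double bond.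

The zero of both barriers is the reactant at its lowest located minimum; gaps of 1.0 kcal/mol or less are left uncalled; the kind of energy and the level stay the same throughout: electronic energy, at B3LYP-D3(BJ)/def2-SVP; both media are asked on one set of geometries, optimised in the gas phase.

In the gas phase the calculation gives 9.2 kcal/mol for the trimethylsilyl member and 11.4 kcal/mol for the dimethoxymethyl member: the trimethylsilyl member has the lower one, by 2.2 kcal/mol.

In a conductor-like polarizable continuum model of acetonitrile the barrier is 9.9 kcal/mol for the trimethylsilyl member and 10.7 kcal/mol for the dimethoxymethyl member; at 0.8 kcal/mol apart the two are too close to call.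

With the change of medium the trimethylsilyl member's barrier moves by +0.7 kcal/mol and the dimethoxymethyl member's by -0.7 kcal/mol; the gap between the two, counted as the dimethoxymethyl member's barrier less the trimethylsilyl member's, changes from +2.2 kcal/mol to +0.8 kcal/mol, by 1.4 kcal/mol.

For the 123 pairs counted in this class, which 79 reactions make up, the median size of a barrier's move is 0.3 kcal/mol, that of a gap's move 0.2 kcal/mol; 1.0 kcal/mol or less holds for eight of ten gaps; of the 61 pairs whose gap is called in the gas phase, the order is kept in the conductor-like model of acetonitrile by 44, turned round by none and too close to call for 17; this pair is one of those counted.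

If a further pair of this class is in question, carry the gap over from the gas phase to the conductor-like model of acetonitrile unchanged and allow 1.0 kcal/mol, which covers eight cases of ten; a barrier by itself moves by 0.3 kcal/mol in the median, more than a gap (0.2 kcal/mol) but less than twice as far; none of these numbers says how accurate the continuum model is.

This pair's gap moves by 1.4 kcal/mol, beyond the 1.0 kcal/mol that eight of ten keep; and the order that is called in the gas phase cannot be called in the conductor-like model of acetonitrile.

How often such an estimate holds was counted on some computed cases of the class; for further cases it may hold less often.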